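What happens in this step, and how high is its barrier?

Start with the groups on and beside the reacting atoms, as drawn in `[H]/N=[C:8](/N/[C:4](C)=[CH:5]/C)[CH:1]=O>>[H]/N=[C:8]1/N[C:4]1(C)[CH:5](C)[CH:1]=O`. A class means here the same pattern of bonds that form, break or change their order, between the same elements; its members are steps of two public data sets, computed anew.

The reactant is an open chain with no ring in it. C8 is the central carbon of an amidine unit: it carries a doubly bonded imine nitrogen with its hydrogen, and it is joined by a single bond to a second nitrogen, which also bears a hydrogen. The third neighbour of C8 is C1, the carbon of a formyl group, with its one hydrogen and its double bond to oxygen. The second nitrogen leads on to C4, which bears a methyl group and stands in a carbon-carbon double bond to C5. C5 carries one hydrogen and a methyl group.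

Now read across to the product. Four bonds change. C8-C1 breaks, and the formyl group leaves C8. C1-C5 forms, and that formyl group is now attached to C5. C8-C4 forms, and C4-C5 drops to a single bond. No hydrogen changes its place, and the formyl group keeps its carbon-oxygen double bond. At the saddle point the reacting atoms C8, C1, C5 and C4 form a ring of four atoms.

New in the product is a three-membered ring made of C8, C4 and the nitrogen between them, and that nitrogen keeps its hydrogen. C8 bears the imine, C4 bears its methyl group and C5, and C5 bears a hydrogen, a methyl group and the formyl group.

On geometries from B3LYP-D3(BJ)/def2-SVP throughout: electronic energies in the gas phase, with barriers from the minimum at the reactant end of the path. This step's barrier reads 67.8 kcal/mol at M06-2X/def2-TZVP and 68.6 kcal/mol at ωB97M-V/def2-TZVP, a move by +0.8 kcal/mol. In its class, 256 steps computed alike, the same change comes to +0.8 kcal/mol in the median and to between -0.4 kcal/mol and +2.1 kcal/mol in eight of ten: this step lies inside that span. Add the class's median to a barrier at M06-2X/def2-TZVP: in eight of ten or more of these steps the sum lay within 1.3 kcal/mol of the barrier at ωB97M-V/def2-TZVP; on a next step of the class allow for as much. For this step the sum is 68.6 kcal/mol and the barrier at ωB97M-V/def2-TZVP 68.6 kcal/mol: 0.0 kcal/mol apart, within the allowance; taken as it is, the barrier at M06-2X/def2-TZVP misses that at ωB97M-V/def2-TZVP by 0.8 kcal/mol; this step is one of the 256 steps counted.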